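On seeing `[CH2:1]=[CH:2][O:3][CH2:5]/[CH:6]=[CH:7]/C1CC1` next to `[CH2:5]=[CH:6][C@H:7]([CH2:1][CH:2]=[O:3])C1CC1`, the forecaster thought of a single shift around a ring of six reacting atoms in a chair. The drawn structures say what has to happen. The ether oxygen O3 carries a vinyl group, C1 and C2, on one side and an allyl chain, C5 to C7, on the other. A cyclopropyl ring sits on C7. O3-C5 breaks and C1-C7 forms. C2-O3 rises to a double bond and so does C5-C6. C1-C2 drops to a single bond, and C6-C7 drops to a single bond as well. The enol ether ends up as an aldehyde, `C1CC1[C@@H:7]([CH2:1][CH:2]=[O:3])[CH:6]=[CH2:5]`.

The forecaster reasoned that the cyclopropyl group on C7 would stabilise whatever charge or radical character the allyl part takes on. It expected that to take something off the barrier compared with an ether lacking the group. The forecaster argued that the same group would keep the two fragments further apart, so that the forming bond should come out a little longer. It reasoned that making a strong carbonyl bond should release energy and should hold bond formation back toward the reactant side. The breaking carbon-oxygen bond was expected to be clearly stretched at that point. With breaking advanced and forming only partial, the forecaster judged that the transition state should be called central.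

Now to the optimised saddle point, which has a single imaginary frequency of 417i cm-1. Start with the new carbon-carbon bond. The geometry shows C1-C7 measuring 2.37 Å at the transition state, against C1-C7 measuring 1.54 Å at the product end of the path. On that distance, the blind forecast of 2.33 Å for C1-C7 at the transition state was 0.04 Å too short, which counts as a hit. Next the ether bond. The structures have O3-C5 measuring 1.43 Å at the reactant end of the path and O3-C5 measuring 1.98 Å at the transition state. The forecast of 1.95 Å for O3-C5 was 0.03 Å too short, which counts as a hit.

Lengths alone do not say how far each bond has come, and for that the bond orders are needed. A word on definitions: the charges are IAO charges and the bond orders are of Wiberg's kind, in the IAO basis, at B3LYP-D3(BJ)/def2-SVP. The analysis shows a bond order of 0.30 for C1-C7 at the transition state and a bond order of 0.39 for O3-C5. Around the rest of the six-atom ring the calculation has a bond order of 1.41 for C2-O3, a bond order of 1.44 for C5-C6 and a bond order of 1.51 for C1-C2. The remaining ring bond shows a bond order of 1.47 for C6-C7. Turned into progress, C1-C7 stands at 31% of its change in bond order, and O3-C5 stands at 58% of its change in bond order. As for the sequence, along the path O3-C5 changes before C1-C7, and the path has a single stage. Across both bonds, on average the two forming and breaking bonds stand at 45% of their change in bond order at the transition state. Concerning where the saddle point lies on the path, the blind forecast that the transition state would be central holds: this is a central transition state.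

What remains is the energy. The convention comes once: unless something else is named, an energy here is an electronic energy at ωB97M-V/def2-TZVP on geometries from B3LYP-D3(BJ)/def2-SVP in the gas phase, and a barrier is counted from the minimum at the reactant end of the path. The aldehyde end of the path lies at a reaction energy of -16.1 kcal/mol in electronic energy between the minima at the two ends of the path at ωB97M-V/def2-TZVP//B3LYP-D3(BJ)/def2-SVP in the gas phase. How does the height of the climb depend on the method? The geometry level itself yields a 26.3 kcal/mol barrier in electronic energy above the minimum at the reactant end of the path at B3LYP-D3(BJ)/def2-SVP in the gas phase. A second functional returns a 31.4 kcal/mol barrier in electronic energy above the minimum at the reactant end of the path at M06-2X/6-311+G(d,p)//B3LYP-D3(BJ)/def2-SVP in the gas phase. The reference method finds a 31.6 kcal/mol barrier in electronic energy above the minimum at the reactant end of the path at ωB97M-V/def2-TZVP//B3LYP-D3(BJ)/def2-SVP in the gas phase. For this height, the blind forecast of 27.5 kcal/mol for the barrier in electronic energy above the minimum at the reactant end of the path at ωB97M-V/def2-TZVP//B3LYP-D3(BJ)/def2-SVP in the gas phase was 4.1 kcal/mol too low.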